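We start with the bonds that have to change in `C[N+:1](C)(C)[N-:5][C:8](=[O:7])[CH2:6]c1cc(F)cc(F)c1>>C[N:1](C)C.Fc1cc(F)cc([CH2:6][N:5]=[C:8]=[O:7])c1`: C6-N5 forms, C6-C8 breaks and N5-N1 breaks. The step drawn here, read from left to right, is a Curtius-type rearrangement of an N-acyl aminimide, the carbon group passing from the acyl carbon to nitrogen as the tertiary amine leaves.

Let us read the left side of the board. N1 carries three methyl groups and a formal positive charge, and N5 beside it carries a formal negative charge. N5 is bonded to C8, the acyl carbon with its oxygen O7, and C8 holds C6, a methylene carbon bearing a phenyl ring with two fluorine atoms. On the right, N5 is bonded to both C6 and C8, and C8-N5 rises to a double bond.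

So C6 has to travel from C8 to the neighbouring N5. Does it move while the amine departs, or does the amine leave an intermediate behind? The path has a single stage.

Now the geometry. We begin from a C6-C8 distance of 1.53 Å at the reactant end of the path and an N5-N1 distance of 1.47 Å. The saddle point, with a single imaginary frequency of 528i cm-1, shows lengths of 2.08 Å for C6-N5 and 1.85 Å for C6-C8 and 2.19 Å for N5-N1 at the transition state.

To compare the bonds we need one measure: the bond orders are of Wiberg's kind, in the IAO basis and the charges are IAO charges, at B3LYP-D3(BJ)/def2-SVP. How far has each bond come? N5-N1 has covered 73% of the way to its product bond order at the transition state, and C6-C8 has covered 53% of the way to its product bond order. For the new bond, C6-N5 has covered 29% of the way to its product bond order. Along the path C6-N5 lags behind N5-N1. Where does the saddle point lie between the two ends? The saddle point is central, and the three forming and breaking bonds have made 52% of their change in bond order on average at the transition state.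

What happens to the charge on the two nitrogens as the amine departs? We begin from a charge of -0.47 e on N5 at the reactant end of the path and a charge of 0.17 e on N1. Next come a charge of -0.33 e on N5 at the transition state and a charge of -0.11 e on N1.

How high is the pass, and where does the step end? The setting, unless another is named: electronic energy, ωB97M-V/def2-TZVP//B3LYP-D3(BJ)/def2-SVP, the gas phase, with a barrier measured from the minimum at the reactant end of the path. The calculation gives a 38.1 kcal/mol barrier at ωB97M-V/def2-TZVP//B3LYP-D3(BJ)/def2-SVP in the gas phase, in electronic energy, above the minimum at the reactant end of the path. The step closes with a -20.2 kcal/mol reaction energy at ωB97M-V/def2-TZVP//B3LYP-D3(BJ)/def2-SVP in the gas phase, in electronic energy, between the minima at the two ends of the path.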